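The sulfide `CC[S:2]CC(C)=O` has S2 flanked by an ethyl group and by a methylene group that leads on to a ketone. In the peracid `C[C:6](=[O:8])[O:3][OH:9]`, O9 carries H9 and is joined to O3, while O3 sits on C6, which also bears the doubly bonded O8 and a methyl group. The labelled step is `CC[S:2]CC(C)=O.C[C:6](=[O:8])[O:3][OH:9]>>CC[S@:2](CC(C)=O)=[O:9].C[C:6]([OH:8])=[O:3]`. As drawn, S2-O9 forms, O9-O3 and O9-H9 break, and H9-O8 forms; C6-O8 drops to a single bond and O3-C6 rises to a double bond. The step drawn here, read from left to right, is an oxidation of a sulfide or thiophene at sulfur by a peracid. The barrier is computed for the neutral sulfide and the neutral peracid in the gas phase, so it gives no rate, and this step alone does not show how a sulfide compares with its sulfoxide.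

The forecaster reasoned that the ketone would make S2 a slightly weaker nucleophile than the sulfur of a plain dialkyl sulfide, so the barrier should rise a little. The forecaster judged the electrophilicity of O9 to be ordinary for a peracid with no activating substituent. Sulfides were expected to be more nucleophilic than alkenes toward peroxides, and the barrier should therefore lie below that of a typical alkene epoxidation. For the reaction energy, the forecaster reasoned that breaking the weak oxygen-oxygen bond and forming the strong sulfur-oxygen bond of the sulfoxide would dominate. The ketone was expected to leave the strength of that new bond unchanged, and the step should release energy.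

Unless something else is named, barriers are counted from the separated molecules and given in electronic energy, in the gas phase, at ωB97M-V/def2-TZVP//B3LYP-D3(BJ)/def2-SVP. The calculation places the saddle point at a barrier of 17.3 kcal/mol in electronic energy above the separated molecules at ωB97M-V/def2-TZVP//B3LYP-D3(BJ)/def2-SVP in the gas phase. The blind forecast of 13.0 kcal/mol for the barrier in electronic energy above the separated molecules at ωB97M-V/def2-TZVP//B3LYP-D3(BJ)/def2-SVP in the gas phase lies 4.3 kcal/mol under the calculated value.

The separated molecules are one starting point for the count, and the complex at the reactant end of the path is another. Counted from that complex, the same saddle point carries a barrier of 20.8 kcal/mol in electronic energy above the complex of the two partners at ωB97M-V/def2-TZVP//B3LYP-D3(BJ)/def2-SVP in the gas phase. Counted from the complex of the two partners the barrier in electronic energy at B3LYP-D3(BJ)/def2-SVP in the gas phase is 7.2 kcal/mol higher than counted from the separated molecules. The depth of the complex is no sharp number here: in a double-zeta basis close partners borrow each other's basis functions, and that lowers both the complex and the transition state by a few kcal/mol against the separated molecules.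

The next question is the level of theory. Keeping the structures of the saddle point and of the minima on both sides as B3LYP-D3(BJ)/def2-SVP gave them, the barrier in electronic energy above the separated molecules in the gas phase is 6.6 kcal/mol at B3LYP-D3(BJ)/def2-SVP, 6.4 kcal/mol at B3LYP-D3(BJ)/6-31G(d), 18.2 kcal/mol at M06-2X/6-311+G(d,p), 10.4 kcal/mol at PBE0-D3(BJ)/def2-SVP and 17.3 kcal/mol at ωB97M-V/def2-TZVP. Taking the other levels in turn, with B3LYP-D3(BJ)/def2-SVP as the reference, B3LYP-D3(BJ)/6-31G(d)//B3LYP-D3(BJ)/def2-SVP moves the barrier, counted from the separated molecules, by no more than 0.2 kcal/mol, in electronic energy in the gas phase: the two values count as about the same. Next, with B3LYP-D3(BJ)/def2-SVP as the reference, PBE0-D3(BJ)/def2-SVP//B3LYP-D3(BJ)/def2-SVP gives a barrier, counted from the separated molecules, that is 3.8 kcal/mol higher, in electronic energy in the gas phase. Finally, with B3LYP-D3(BJ)/def2-SVP as the reference, M06-2X/6-311+G(d,p)//B3LYP-D3(BJ)/def2-SVP gives a barrier, counted from the separated molecules, that is 11.6 kcal/mol higher, in electronic energy in the gas phase.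

What remains is where the step leads. The path has a reaction energy that comes to -52.1 kcal/mol in electronic energy between the minima at the two ends of the path at ωB97M-V/def2-TZVP//B3LYP-D3(BJ)/def2-SVP in the gas phase. The same path shows a reaction energy that comes to -40.7 kcal/mol in electronic energy between the minima at the two ends of the path at B3LYP-D3(BJ)/def2-SVP in the gas phase. The two sides show a reaction energy that comes to -43.9 kcal/mol in electronic energy between the separate, relaxed molecules of the two sides at ωB97M-V/def2-TZVP//B3LYP-D3(BJ)/def2-SVP in the gas phase. The blind forecast of -52.0 kcal/mol for the reaction energy in electronic energy between the separate, relaxed molecules of the two sides at ωB97M-V/def2-TZVP//B3LYP-D3(BJ)/def2-SVP in the gas phase lies 8.1 kcal/mol under the calculated value.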